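Question: for the rearrangement `C#[C:8][O:5][NH:3][CH:2]1C[CH2:7]1>>C#[C:8][CH2:7]C/[CH:2]=[NH+:3]\[O-:5]`, how high is the barrier, how long are the changing carbon-carbon bonds at the saddle point, and where on the path does that saddle point lie?

On seeing the structures, the forecaster thought of a rearrangement in which the three changing bonds would reorganise in one event. The forecaster pictured a closed cyclic array of the reacting atoms, and it reasoned that the ring bond would play the part of a pi bond while the nitrogen lone pair would push toward the neighbouring carbon. The forecaster argued that the linear alkynyl carbon would have to bend and accept a new partner, so the barrier was expected to be costly in spite of the gain from opening the ring. The forecaster judged that the step should release a good deal of energy, and it thought that this should pull the saddle point toward the reactant side. Against that, the forecaster reasoned that the swing of the freed ring carbon toward the alkynyl carbon would demand stretching of the ring, so that the bond being made and the bond being lost would both be partial. It reasoned that a bond to an alkynyl carbon should form behind the ring stretching, so the new contact was expected to be the longer of the two. Weighing both pulls, the forecaster concluded that the transition state would be central.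

Now the structures as drawn. In the reactant `C#[C:8][O:5][NH:3][CH:2]1C[CH2:7]1` the carbon C2 belongs to a three-membered ring and carries the nitrogen N3. N3 is bonded to O5, and O5 is bonded to the alkynyl carbon C8. In the product `C#[C:8][CH2:7]C/[CH:2]=[NH+:3]\[O-:5]` the ring is gone. C2-C7 breaks, O5-C8 breaks, and C7-C8 forms, while C2-N3 rises to a double bond. The oxygen stays on nitrogen and bears a formal negative charge, with the formal positive charge on nitrogen. At the transition state the reacting atoms form a ring of five atoms.

The geometry comes next. For the new carbon-carbon contact the optimised saddle point has a C7-C8 distance of 1.99 Å at the transition state. On this length, the forecast of 2.25 Å for C7-C8 came out 0.26 Å too long. The ring bond starts with a C2-C7 distance of 1.51 Å at the reactant end of the path, and the calculation finds a C2-C7 distance of 1.99 Å at the transition state. The forecast of 2.15 Å for C2-C7 came out 0.16 Å too long. The third changing bond goes from an O5-C8 distance of 1.30 Å at the reactant end of the path to an O5-C8 distance of 1.42 Å at the transition state.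

A convention is needed for the energy: barriers are counted from the minimum at the reactant end of the path; unless something else is named they are given in electronic energy, in the gas phase, at B3LYP-D3(BJ)/def2-SVP. The climb to the saddle point comes out as a barrier of 54.5 kcal/mol in electronic energy above the minimum at the reactant end of the path at B3LYP-D3(BJ)/def2-SVP in the gas phase. As to that height, the blind forecast of 36.0 kcal/mol for the barrier in electronic energy above the minimum at the reactant end of the path at B3LYP-D3(BJ)/def2-SVP in the gas phase came out 18.5 kcal/mol too low. The computed path ends with a reaction energy in electronic energy between the minima at the two ends of the path at B3LYP-D3(BJ)/def2-SVP in the gas phase that comes to -32.0 kcal/mol.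

What remains is how far the bonds have come at the top. In what is said next, by bond order is meant the Wiberg bond order in the IAO basis, by charge the IAO charge. C7-C8 has covered 45% of the way to its product bond order at the transition state, and C2-C7 has covered 55% of the way to its product bond order. For the carbon-oxygen bond, O5-C8 has covered 21% of the way to its product bond order. In the computed sequence, along the path O5-C8 lags behind C2-C7. Over all of them, the three forming and breaking bonds have made 40% of their change in bond order on average at the transition state. Regarding the place of the saddle point on the path, the blind forecast that the transition state would be central holds: the saddle point is central.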